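A: Where does the transition state lie when this diazo compound meets this alkyne, and how high is the barrier?

B: Two bonds have to be made in `C[C:2](C)=[N+:4]=[N-:7].C[C:3]#[C:5]c1ccco1>>C[C:2]1(C)[N:4]=[N:7][C:5](c2ccco2)=[C:3]1C`: C2-C3 and N7-C5. No bond is drawn as breaking outright, so the rest of the change lies in bonds that stay in place. Read the left side atom by atom. C2 carries two methyl groups and is doubly bonded to N4, and N4 is doubly bonded to N7, the end atom of the chain. N4 bears the positive formal charge and N7 the negative one. In the alkyne, C3 carries a methyl group, C5 carries the furan ring, and a triple bond joins the two.

Now the right side. C2 keeps its two methyl groups, and C2-N4 drops to a single bond. C3-C5 is a double bond there, with the methyl group on C3 and the furan ring on C5. N4 and N7 are joined by a double bond, and neither carries a formal charge. The product holds a new ring of five atoms.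

As drawn, from left to right, this step is a 1,3-dipolar cycloaddition of a diazo compound to an alkyne.

Let me fix the terms. The setting, unless another is named: electronic energy, B3LYP-D3(BJ)/def2-SVP, the gas phase, with a barrier measured from the complex of the two partners. In the same way, the bond orders are of Wiberg's kind, in the IAO basis.

The path has a single stage. Now walk along the path from the reactant end.

Take your first question. Where does the transition state lie? The transition state comes at 32% of the stretch of the path in which the bonds change. And how far have the two forming bonds come by then? The two forming bonds have made 24% of their change in bond order at the transition state, on average: by that measure (under 40% early, over 60% late) it is early; where it lies on the way, in per cent of the stretch, is another measure. Look at the pair C2 and C3 and the pair N7 and C5 at this place: at 32% of the stretch of the path in which the bonds change, the electronic energy at B3LYP-D3(BJ)/def2-SVP in the gas phase is 17.5 kcal/mol above the complex of the two partners, with C2-C3 at 2.30 Å (bond order 0.28), N7-C5 at 2.35 Å (0.22).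

How high is that barrier? In the calculation it is a 17.5 kcal/mol barrier above the complex of the two partners, in electronic energy at B3LYP-D3(BJ)/def2-SVP in the gas phase. Beside it stands an 18.3 kcal/mol barrier above the complex of the two partners, in electronic energy at ωB97M-V/def2-TZVP//B3LYP-D3(BJ)/def2-SVP in the gas phase.

The path goes on beyond the transition state. The atoms to watch are again C2 and C3, then N7 and C5: at 74% of the stretch of the path in which the bonds change, the electronic energy at B3LYP-D3(BJ)/def2-SVP in the gas phase is 11.1 kcal/mol below the complex of the two partners, with C2-C3 at 1.74 Å (bond order 0.85), N7-C5 at 1.89 Å (0.73). At 74% of that stretch the path is not yet at its end: the energy there lies 37.1 kcal/mol above the minimum at the product end of the path. The step as a whole comes with a reaction energy that comes to -48.2 kcal/mol between the minima at the two ends of the path, in electronic energy at B3LYP-D3(BJ)/def2-SVP in the gas phase.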